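Which groups sit on the reacting atoms? In the diene `[CH2:2]=[CH:4][C:7](=[CH2:8])Br` the bromine stands on C7, and C2 and C8 are its two methylene ends. The alkene of `[CH2:5]=[CH:1]C(=O)NC` has a methylene end at C5 and the methylcarbamoyl group on C1. C2-C1 and C8-C5 form, closing a ring of six atoms: `Br[C:7]([CH:4]=[CH2:2])=[CH2:8].CNC(=O)[CH:1]=[CH2:5]>>CNC(=O)[C@@H:1]1[CH2:2][CH:4]=[C:7](Br)[CH2:8][CH2:5]1`.

What is changed, and where? The dimethylcarbamoyl member takes `[CH2:5]=[CH:1]C(=O)N(C)C` as the partner of the same diene. The one change is a methyl group in place of the hydrogen on the amide nitrogen. That nitrogen is bound to the carbonyl carbon, and the carbonyl carbon is bound to C1. The change therefore sits further off, on an atom that gains and loses no bond in the reaction.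

What should the second methyl do to the barrier? The forecaster reasoned that two methyl groups on nitrogen would push a little more lone-pair density into the carbonyl and blunt its pull on the alkene. It argued that one nitrogen methyl of the dimethylcarbamoyl member would twist the amide out of conjugation and stand near the approaching diene end. It expected the methylcarbamoyl member to stay planar and conjugated. The forecaster concluded that the methylcarbamoyl member would have the lower barrier by a gap that would stay small.

Energies are given in electronic energy at ωB97M-V/def2-TZVP//B3LYP-D3(BJ)/def2-SVP in the gas phase, unless something else is named, and a barrier is counted from the separated molecules. Each member's transition state is the endo one; the exo paths are not compared here. The blind forecast that the methylcarbamoyl member would have the lower barrier does not hold: the barrier in electronic energy above the separated molecules at ωB97M-V/def2-TZVP//B3LYP-D3(BJ)/def2-SVP in the gas phase for the methylcarbamoyl member, 17.8 kcal/mol, is higher than that for the dimethylcarbamoyl member, 16.6 kcal/mol. As to the size of the gap, the blind forecast of 1.3 kcal/mol for the gap by which the methylcarbamoyl member would lie below the other, both barriers taken in electronic energy above the separated molecules at ωB97M-V/def2-TZVP//B3LYP-D3(BJ)/def2-SVP in the gas phase, came out 2.5 kcal/mol too large. The barrier in electronic energy above the separated molecules at ωB97M-V/def2-TZVP//B3LYP-D3(BJ)/def2-SVP in the gas phase of the dimethylcarbamoyl member lies 1.2 kcal/mol below that of the methylcarbamoyl member.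

What do the forming bonds look like at the saddle point? The group that was changed hangs on C1. The bond to ask about next is C2-C1. C2-C1 at the transition state of the dimethylcarbamoyl member, 2.47 Å, is longer than that bond at the transition state of the methylcarbamoyl member, 2.43 Å. The other new bond ends on C5. C2-C1 at the transition state of the methylcarbamoyl member, 2.43 Å, is longer than C8-C5, 2.13 Å, and C8-C5 at the transition state of the dimethylcarbamoyl member, 2.10 Å, is shorter than C2-C1, 2.47 Å.

How far has each bond come? By bond order is meant the Wiberg bond order in the IAO basis, at B3LYP-D3(BJ)/def2-SVP. At the transition state of the dimethylcarbamoyl member, C2-C1 is less advanced than C8-C5. The transition state is early in both members, and the two members are about the same in the mean share of their change in bond order that the two forming bonds have made and the synchronicity, all at the transition state.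

Where does the step end? The reaction energy in electronic energy between the separate, relaxed molecules of the two sides at ωB97M-V/def2-TZVP//B3LYP-D3(BJ)/def2-SVP in the gas phase for the methylcarbamoyl member, -48.7 kcal/mol, and that for the dimethylcarbamoyl member, -49.3 kcal/mol, are about the same.

How far does the gap between the barriers hang on the method? The barrier in electronic energy above the separated molecules at B3LYP-D3(BJ)/def2-SVP in the gas phase for the dimethylcarbamoyl member, 9.8 kcal/mol, is lower than that for the methylcarbamoyl member, 10.9 kcal/mol.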